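The forecaster thought of the pyridone as a shuttle at first sight of this step: `[NH+:7]1([C@@](OC)([C@H](CC2c3c(noc3CCCC=2)O)NC)[O-:3])CCCC1.[nH:9]1[c:2](cccc1)=[O:4]>>[C@]([OH:3])([C@H](CC1c2c(noc2CCCC=1)O)NC)([N:7]1CCCC1)OC.c1ccc[n:9][c:2]1[OH:4]`. In kind, the step is a proton relay by way of 2-pyridone that turns a zwitterionic tetrahedral adduct into the neutral form. I read the drawing and commit to what it shows. In the substrate O3 carries the negative charge. N7 carries the positive charge and holds H7. In the pyridone N9 holds H9, and C2 bears O4. Two bonds form: O3-H9 and H7-O4. Two bonds break: N7-H7 and N9-H9. That much is plain. Now I follow the forecaster's reasoning.

The forecaster reasoned that an alkoxide next to an ammonium centre was very high in energy in the gas phase. It reasoned that nothing but the pyridone stabilised that charge separation, which is mistaken, as the substrate's own hydroxyl group can hydrogen-bond to O3. The forecaster argued that neutralising the charges should release far more energy than the tautomer penalty cost. It concluded that such a driving force should make for a low barrier. The forecaster assumed that the heavy atoms were pre-organised in the reactants. It inferred that the climb should need little reorganisation.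

Next it weighed the two protons. The forecaster judged the alkoxide a much stronger base than the deprotonated pyridone. It expected H9 to move first and easily. It pictured H9 close to O3 and a little stretched beyond a normal hydroxyl bond. The forecaster reasoned that the pyridone carbonyl oxygen was a weak base compared with the amine N7. It expected H7 to stay nearer N7 at the transition state. It expected a short contact from H7 to O4 there. O4 should pull H7 away only once the ring had gained anionic character from losing H9.

I put that aside and go to the calculation. I fix the terms for every energy here: the scale is gas-phase electronic energy, from the reactant-side minimum; at the reactant end the molecules form one complex. The origin of both energies and geometries is a neural network potential, OrbMol v2.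

I ask about the height now. The step has a 9.2 kcal/mol barrier. The blind forecast of 2.0 kcal/mol for the barrier proved 7.2 kcal/mol too low. I note the energy balance too. The two sides differ by a reaction energy that comes to 5.0 kcal/mol between the two end minima, the products lying together as one complex. At this level the step is uphill, so the guess that neutralising the charges would outweigh the tautomer penalty did not hold. The barrier starts from a single conformer and arrangement of the partners, and a lower one is not ruled out.

I turn to H9. On the pyridone in the reactants I read an N9-H9 distance of 1.04 Å at the reactant end of the path. At the saddle point I read an N9-H9 distance of 1.50 Å at the saddle point. The same picture has O3-H9 measuring 1.07 Å in the transition state. The guess of 1.12 Å for O3-H9 came out 0.05 Å too long. In the product I read an O3-H9 distance of 1.00 Å at the path's end.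

Lengths alone leave me short of a measure for the bonds. Wiberg bond orders stem from GFN2-xTB. The two bonds around H9 show an O3-H9 bond order of 0.65 at the transition state and an N9-H9 bond order of 0.22. The two bonds around H7 show an N7-H7 bond order of 0.51 and an H7-O4 bond order of 0.36. In the pyridone part I read an O4-C2 bond order of 1.32.

I go back to lengths for H7. On N7 in the reactants there is an N7-H7 distance of 1.04 Å at the reactant end. The saddle point has N7-H7 at 1.21 Å at the transition state.

O4 comes now. In the product I find an H7-O4 distance of 1.01 Å at the product end. At the saddle point I find H7-O4 of length 1.30 Å at the saddle. The guess of 1.50 Å for H7-O4 came out 0.20 Å too long. The potential imitates ωB97M-V in def2-TZVPD. The energy of the saddle point was lowered by three tenths of a kcal/mol, to agree with DFT on steps of this kind. Zero-point energy is not part of the electronic energies, and a hydrogen moves in this step. Not drawn is a hydrogen bond at all three points, from a hydroxyl hydrogen of the substrate to O3.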